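Five atoms make up the ring in which the bonds change at the saddle point, and the drawn reaction has to name them: `CC[C:2]#[N+:9][O-:4].COC[C:5]#[CH:7]>>CC[c:2]1[n:9][o:4][c:5](COC)[cH:7]1`. What has to be known first is which atoms these are. C2 carries the ethyl group and is triply bonded to N9 as drawn; N9 bears the positive charge and is joined to O4, which bears the negative charge. In the other molecule, C5 carries the methoxymethyl group and is triply bonded to C7, the terminal carbon with its hydrogen. Which bonds must form? C2-C7 forms and O4-C5 forms. The product as drawn is a five-membered ring with the ethyl group on C2 and the methoxymethyl group on C5.

As drawn, from left to right, this step is a 1,3-dipolar cycloaddition of a nitrile oxide to an alkyne.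

Before any barrier is quoted, a careful reader asks where the structures came from. The saddle point and the minima on both sides were optimised at B3LYP-D3(BJ)/def2-SVP in gas phase, and every other level here is a single-point energy on those structures. A barrier is always a barrier at some level. How far, then, does the number differ from level to level for this one saddle point, and how high is it at each?

Unless the sentence names something else, read every energy as electronic energy at B3LYP-D3(BJ)/def2-SVP in the gas phase and every barrier as measured from the separated molecules.

What happens at B3LYP/6-31G(d), which carries another basis set? With B3LYP-D3(BJ)/def2-SVP as the reference, B3LYP/6-31G(d)//B3LYP-D3(BJ)/def2-SVP gives a barrier, counted from the separated molecules, that is 3.6 kcal/mol higher, in electronic energy in the gas phase (this shift includes the effect of dropping the dispersion correction). And what of a second functional on the same basis set as the geometry's own level? With B3LYP-D3(BJ)/def2-SVP as the reference, PBE0-D3(BJ)/def2-SVP//B3LYP-D3(BJ)/def2-SVP moves the barrier, counted from the separated molecules, by no more than 0.1 kcal/mol, in electronic energy in the gas phase: the two values count as about the same.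

Shifts leave the height itself still to be stated. How high does the saddle point stand at each level? The barrier in electronic energy above the separated molecules in the gas phase, always with the saddle point and the minima on both sides as optimised at B3LYP-D3(BJ)/def2-SVP, comes to 8.7 kcal/mol at B3LYP-D3(BJ)/def2-SVP, 12.3 kcal/mol at B3LYP/6-31G(d) and 8.8 kcal/mol at PBE0-D3(BJ)/def2-SVP.

The barrier leaves the other end of the path open. How much energy separates the two sides at each level? The geometry's own level gives a -82.8 kcal/mol reaction energy at B3LYP-D3(BJ)/def2-SVP in the gas phase, in electronic energy, between the separate, relaxed molecules of the two sides. Beside it stands a -81.0 kcal/mol reaction energy at B3LYP/6-31G(d)//B3LYP-D3(BJ)/def2-SVP in the gas phase, in electronic energy, between the separate, relaxed molecules of the two sides. The remaining level brings a -90.6 kcal/mol reaction energy at PBE0-D3(BJ)/def2-SVP//B3LYP-D3(BJ)/def2-SVP in the gas phase, in electronic energy, between the separate, relaxed molecules of the two sides.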